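What could the forecaster see? Exactly what we have on the board this morning: the two structures, the bonds that change, the level and the medium. Every number of the calculation stayed hidden from it. Let us write the step down: `[CH2:8]=[CH:3][CH:7]=[O:2].CC(C)O[CH:6]=[C:4](C)C>>CC(C)O[C@@H:6]1[O:2][CH:7]=[CH:3][CH2:8][C:4]1(C)C`.

As drawn, from left to right, this step is a hetero-Diels-Alder reaction of a heterodiene with an alkene.

Partner A is `[CH2:8]=[CH:3][CH:7]=[O:2]`, which bears O2, C3, C7 and C8, and partner B is `C[C:4](C)=[CH:6]OC(C)C`, which bears C4 and C6.

Let us walk round the drawing. C8 is the methylene end of partner A, and O2 is the carbonyl oxygen at the other end of its four-atom chain. C6 carries the isopropoxy group, and C4 carries two methyl groups. Two new bonds form, C8-C4 and O2-C6. The product holds a six-membered ring. Reading the drawn structures, C8-C3 drops to a single bond, C7-O2 drops to a single bond, C4-C6 drops to a single bond, and C3-C7 rises to a double bond.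

Now the reasoning from those structures alone. The forecaster reasoned that partner A would be the electron-poor component and that partner B would be the electron-rich one. It expected the isopropoxy group to push density onto C4. That polarization should decide which new bond leads, with nucleophilic C4 reaching toward the electrophilic end C8. Positive character developing at C6 should find support from the neighbouring oxygen, so O2-C6 should lag and form largely past the transition state. The forecaster expected the carbon-carbon distance at the transition state to be clearly short of the oxygen-carbon distance. The forecaster reasoned that the two methyl groups on C4 would ease the electronic barrier by enriching that carbon (probably a mistake about which carbon gains, since these groups tend to push π density toward C6). They should also keep C8-C4 longer and add to the barrier. Joining two molecules should carry an entropic cost on top of the electronic barrier. The forecaster judged the barrier from these opposing terms. The forecaster concluded that only one bond would be substantially developed at the transition state, and that this transition state would sit early on the path.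

Now we open the calculation and take the geometry. The path has a single stage. The reacting atoms form a ring of six atoms at the transition state, and the arrangement is endo. We take the carbon-carbon contact: the optimised structure has a C8-C4 distance of 1.92 Å at the transition state. The forecast of 2.15 Å for C8-C4 came out 0.23 Å too long. Across the ring, the carbon-oxygen contact comes with an O2-C6 distance of 2.52 Å. The forecast of 2.60 Å for O2-C6 came out 0.08 Å too long, which counts as a hit. For scale, we set beside them a C8-C4 distance of 1.55 Å at the product end of the path and an O2-C6 distance of 1.44 Å.

How is the motion at the saddle point shared out? The saddle point has a single imaginary frequency of 439i cm-1. C8-C4 makes up 91% of the stretching of the two forming bonds in the imaginary mode, and O2-C6 makes up 9% of the stretching of the two forming bonds in the imaginary mode.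

Next we turn from distance to bonding. Charges are IAO charges and bond orders are Wiberg bond orders in the IAO basis, at B3LYP-D3(BJ)/def2-SVP. For the two contacts we read a bond order of 0.54 for C8-C4 at the transition state and a bond order of 0.15 for O2-C6. Round the chain of partner A we read a bond order of 1.37 for C3-C7, a bond order of 1.33 for C8-C3 and a bond order of 1.53 for C7-O2. In partner B we read a bond order of 1.30 for C4-C6. C8-C4 has covered 55% of the way to its product bond order, and O2-C6 has covered 16% of the way to its product bond order. The two forming bonds have made 36% of their change in bond order on average. On where this places the saddle point along the path: the blind forecast that the transition state would be early holds: this is an early transition state. As for the sequence, along the path C8-C4 changes before O2-C6.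

How much charge crosses between the partners? Partner A has taken up 0.36 e of charge at the transition state, and partner B has given up 0.36 e of charge at the transition state. At the ends of the forming carbon-oxygen contact, we set O2 with a charge of -0.41 e at the reactant end of the path beside O2 with a charge of -0.52 e at the transition state, and then C6 with a charge of 0.04 e at the reactant end of the path beside C6 with a charge of 0.16 e at the transition state.

Now for the energies, the last column on the board. Unless something else is named, an energy here is a free energy (harmonic, 1 atm) at ωB97M-V/def2-TZVP on geometries from B3LYP-D3(BJ)/def2-SVP in the gas phase and a barrier is counted from the separated molecules. What does reaching this geometry cost, and what pays it back? The 19.9 kcal/mol of electronic energy to distort partner A, the 14.8 kcal/mol of electronic energy to distort partner B and the electronic interaction energy of -24.8 kcal/mol between them add up to the barrier of 9.9 kcal/mol in electronic energy above the separated molecules at B3LYP-D3(BJ)/def2-SVP in the gas phase. The electronic distortion energy of partner A at B3LYP-D3(BJ)/def2-SVP in the gas phase, 19.9 kcal/mol, is larger than that of partner B, 14.8 kcal/mol.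

What happens if we surround the molecules with a continuum? Going from the gas phase to the SMD (solvation model based on density) continuum model of acetonitrile at B3LYP-D3(BJ)/def2-SVP, in electronic energy, moves the barrier, counted from the separated molecules, by 0.1 kcal/mol: the two values count as about the same. Going from the gas phase to the SMD (solvation model based on density) continuum model of toluene at B3LYP-D3(BJ)/def2-SVP, in electronic energy, moves the barrier, counted from the separated molecules, by 0.6 kcal/mol: the two values count as about the same.

Looking across the whole step, the calculation assigns it a -16.0 kcal/mol reaction energy between the separate, relaxed molecules of the two sides, in free energy (harmonic, 1 atm) at ωB97M-V/def2-TZVP//B3LYP-D3(BJ)/def2-SVP in the gas phase. And how high is the free-energy climb to the saddle point? With the saddle point and the minima on both sides kept as optimised at B3LYP-D3(BJ)/def2-SVP, the barrier in free energy (harmonic, 1 atm) above the separated molecules in the gas phase comes to 26.3 kcal/mol at B3LYP-D3(BJ)/def2-SVP, 30.0 kcal/mol at M06-2X/6-311+G(d,p), 32.0 kcal/mol at M06-2X/def2-TZVP, 33.1 kcal/mol at ωB97X-D/def2-TZVP and 32.4 kcal/mol at ωB97M-V/def2-TZVP. The blind forecast of 30.0 kcal/mol for the barrier in free energy (harmonic, 1 atm) above the separated molecules at ωB97M-V/def2-TZVP//B3LYP-D3(BJ)/def2-SVP in the gas phase came out 2.4 kcal/mol too low.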